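`CCC(=O)[C@:9]1(C)[CH:4]=[CH:1][CH2:2][S:5]1(=O)=O>>CCC(=O)/[C:9](C)=[CH:4]/[CH:1]=[CH2:2].O=[S:5]=O`

`COc1ccc([C@:9]2(C)[CH:4]=[CH:1][CH2:2][S:5]2(=O)=O)cc1>>COc1ccc(/[C:9](C)=[CH:4]/[CH:1]=[CH2:2])cc1.O=[S:5]=O`

Taken from left to right as drawn, the one reaction is a cheletropic loss of sulfur dioxide from a 3-sulfolene to a diene and so is the other.

The propanoyl member and the 4-methoxyphenyl member have one reacting core in common. On the left-hand side of each reaction stands a single molecule with a five-membered ring of C9, C4, C1, C2 and S5. This ring has two oxygen atoms on S5, a double bond between C4 and C1, and a methyl group on C9. On the right-hand side of each stand two separate molecules: an open-chain diene with the carbon sequence C9, C4, C1, C2, and sulfur dioxide, which holds S5. The bond changes are the same in both members. C9-S5 breaks and C2-S5 breaks, so the ring is open and S5 has no bond to carbon on the right-hand side. C9-C4 rises to a double bond, C1-C2 rises to a double bond, and C4-C1 drops to a single bond. The one group that differs stands on C9. In the propanoyl member it is a propanoyl group, bound through its carbonyl carbon. In the 4-methoxyphenyl member it is a 4-methoxyphenyl group, bound through the ring carbon opposite the methoxy group. C9 is itself an atom whose bonds change. On the left-hand side the group stands on the ring carbon bonded to S5, and on the right-hand side on the diene carbon C9, one end of the C9-C4 double bond.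

The same structures, those optimised in the gas phase, are used in both media; for both members the reaction energy is taken between the separate, relaxed molecules of the two sides, right-hand side less left-hand side; the reaction energies compared are electronic ones, from the single level B3LYP-D3(BJ)/def2-SVP; a difference of 1.0 kcal/mol or less is too close to call; above that, the lower reaction energy is the more negative or less positive one.

In the gas phase, 5.5 kcal/mol is computed as the reaction energy of the propanoyl member, 6.6 kcal/mol as that of the 4-methoxyphenyl member; the propanoyl member's reaction energy is the lower of the two, by 1.1 kcal/mol.

For the reaction energy in a conductor-like polarizable continuum model of acetonitrile the calculation returns 7.4 kcal/mol for the propanoyl member and 9.1 kcal/mol for the 4-methoxyphenyl member; the difference comes to 1.7 kcal/mol, and the lower value belongs to the propanoyl member.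

Subtracting the propanoyl member's reaction energy from the 4-methoxyphenyl member's gives the energy of a formal exchange: the 4-methoxyphenyl member's reaction forwards, the propanoyl member's backwards.

The step from the gas phase to the conductor-like model of acetonitrile changes the reaction energy of the propanoyl member by +1.9 kcal/mol and that of the 4-methoxyphenyl member by +2.5 kcal/mol; the difference between the two changes by 0.6 kcal/mol, from +1.1 kcal/mol to +1.7 kcal/mol.

From 285 reactions of this class 365 pairs were formed and counted: by size, reaction energies shift by 3.2 kcal/mol in the median and differences change by 0.5 kcal/mol; eight in ten differences change by no more than 0.9 kcal/mol; a lower member is named in the gas phase in 269 pairs; in the conductor-like model of acetonitrile that member stays lower in 258, gives way in none, and the call is too close in 11; this pair was itself counted.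

For a pair of the class that was not counted, take the difference as it stands in the gas phase and use that value in the conductor-like model of acetonitrile: eight pairs out of ten stay within 0.9 kcal/mol; in 258 of the 269 ranked pairs the lower member stays the same; the 0.5 kcal/mol of a difference compares with 3.2 kcal/mol for a reaction energy on its own: at least double; the counts compare one setting with the other and give no verdict on the continuum model.

Carried over unchanged, this pair's difference would be off by 0.6 kcal/mol, within the 0.9 kcal/mol allowed; the propanoyl member stays the lower member, in the gas phase and in the conductor-like model of acetonitrile.

How often such an estimate holds was counted on some computed cases of the class; for further cases it may hold less often.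

The gas-phase reaction energies are better taken from ωB97M-V/def2-TZVP, which on the same geometries gives +13.8 kcal/mol for the propanoyl member and +14.8 kcal/mol for the 4-methoxyphenyl member.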